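What sits at the reacting carbons of `C[C:7](/[CH:10]=[CH:4]\[CH:1]=[CH:11]/[CH3:8])=[CH:9]\F>>C/[C:7](=[CH:10]/[CH:4]=[CH:1]\[CH:11]=[CH2:8])[CH2:9]F`? The reactant is an open chain with three alternating double bonds. At one end, C8 is a methyl carbon on C11 and carries H8. At the other end, C9 bears a fluorine and one hydrogen, and its neighbour C7 bears a methyl group.

The step drawn here, read from left to right, is a [1,7]-sigmatropic hydrogen shift.

Which bonds are made and broken? The C8-H8 bond breaks and the H8-C9 bond forms. The double bonds of the reactant lie at C11-C1, C4-C10 and C7-C9, and each of these drops to a single bond.

What is new in the product? C8-C11, C1-C4 and C10-C7 are its double bonds. C8 is now a methylene end, and C9 is a fluoromethyl carbon bearing the former H8.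

The two barriers told here count from the reactant at its lowest located minimum; in this class one molecule passes through the saddle point; all at B3LYP-D3(BJ)/def2-SVP in the gas phase, the geometries and harmonic frequencies too. At absolute zero the vibrations still hold energy, the zero-point energy; its change up to the saddle point corrects the electronic barrier. This step's barrier goes from 23.0 kcal/mol in electronic energy to 20.2 kcal/mol with zero-point energy: by -2.8 kcal/mol. -2.6 kcal/mol is the median correction over 369 of the class's steps, and -3.0 kcal/mol to -2.2 kcal/mol holds four in five of them; the step told here lies inside that range. Taking 2.6 kcal/mol off the electronic barrier of each of these steps gave the one with zero-point energy to within 0.4 kcal/mol in at least four cases in five: the margin to keep. Here: 23.0 kcal/mol less 2.6 kcal/mol leaves 20.4 kcal/mol, against 20.2 kcal/mol computed: 0.2 kcal/mol apart, inside the margin.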